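The bonds to be made and broken carry their atom labels in the reaction as drawn: `[H]/N=[C:1](\C[CH:6]=[O:5])[C:9](=O)O>>[H]/N=[C:1]1\C[CH:6]1[O:5][C:9](=O)O`. In this step, as in every member of its class, a carbon-carbon bond forms, a carbon-oxygen bond forms, a carbon-carbon bond breaks and a carbon-oxygen double bond becomes a single bond; the members are steps that start from one molecule, all from two public data sets and recomputed here. In the steps of one class the same bonds change and the same ones share an atom; the members have at most 10 non-hydrogen atoms.

Which bonds are these here? C1-C6 forms and C9-O5 forms. C9-C1 breaks, and C6-O5 drops to a single bond.

What does the reactant hold at these atoms? It is one open chain. C1 is an imine carbon: it is double-bonded to a nitrogen that carries a hydrogen, and it bears the carboxylic acid carbon C9 and a methylene group. That methylene group links C1 to C6, the carbon of an aldehyde group, whose oxygen is O5.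

Which atoms meet at the saddle point? C1, C6, O5 and C9 are the reacting atoms, and there they form a ring of four atoms.

What is new in the product? A three-membered carbon ring closes, made of C1, the methylene carbon and C6. The imine nitrogen stands on this ring at C1. C6 now bears O5 as a singly bonded oxygen, and O5 links the ring to C9. C9 now bears three oxygen atoms, O5 among them.

In this class one molecule passes through the saddle point; level, geometries and harmonic frequencies: B3LYP-D3(BJ)/def2-SVP, gas phase; both barriers count from the minimum at the reactant end of the path. A barrier with zero-point energy is the electronic barrier plus the change in the energy that vibrations retain at absolute zero. For this step the calculation gives 99.7 kcal/mol in electronic energy and 96.9 kcal/mol with zero-point energy: its correction is -2.8 kcal/mol. -2.3 kcal/mol is the median correction over 118 of the class's steps, and -3.8 kcal/mol to -1.5 kcal/mol holds four in five of them; the step told here lies inside that range. For a further step of the class: its electronic barrier less 2.3 kcal/mol, margin 1.5 kcal/mol: enough in at least four of five counted steps. Here: 99.7 kcal/mol less 2.3 kcal/mol leaves 97.4 kcal/mol, against 96.9 kcal/mol computed: 0.5 kcal/mol apart, inside the margin.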